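What stands on and next to the reacting atoms can be read from the drawing: `C[C:10]1=[CH:7][C@@:3]2(C3OCCO3)[N:2]=[N:9][C@@H:6]1[N:8]=[N:4]2>>C[c:10]1[cH:6][n:9][n:2][c:3](C2OCCO2)[cH:7]1.[N:4]#[N:8]`.

The step drawn here, read from left to right, is a retro-Diels-Alder loss of dinitrogen from the bicyclic adduct of an azine and an alkyne.

Which groups sit at the carbons that lose nitrogen? C3 bears a dioxolane ring, bound through the carbon between its two oxygens, and C6 bears a hydrogen. The methyl group stands on C10, the ring carbon beside C6, and C7, beside C3, bears a hydrogen.

What is each molecule? The adduct is a bicycle with C3 and C6 as its bridgeheads, spanned by three bridges of two atoms each: C7 and C10, N2 and N9, N4 and N8. Each bridge is drawn with a double bond. On the product side stand a pyridazine, whose six-membered ring is made of C3, C7, C10, C6, N9 and N2, and dinitrogen, made of N4 and N8.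

Which bonds are gone, and which are new? C6-N8 breaks and N4-C3 breaks; no bond forms between atoms that were apart in the adduct. N8-N4, a double bond in the adduct, is the triple bond of dinitrogen on the product side. In the new ring, C6-N9, C6-C10, C3-N2 and C3-C7, drawn single in the adduct, gain double-bond character. N2-N9 and C10-C7, drawn double in the adduct, lose part of that character. Both stereocentres of the adduct, C3 and C6, are gone in the pyridazine.

Throughout this class one molecule becomes two; a reaction energy here is the product side's energy less the reactant side's, taken between the separate, relaxed molecules of the two sides; a single level serves throughout, B3LYP-D3(BJ)/def2-SVP in the gas phase, for geometries and harmonic frequencies too; free energies are for ideal gases at 298.15 K, each species at 1 atm; the entropy term of a correction is minus that temperature times the change of entropy, so a loss of entropy gives it a plus sign.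

In electronic energy the reaction energy is -59.1 kcal/mol, in free energy -75.1 kcal/mol: this step's correction comes to -16.0 kcal/mol.

By itself the entropy term is -15.1 kcal/mol: each of the two products has translation and rotation of its own, where the one reactant had a single share; the remaining -0.9 kcal/mol of the correction comes from zero-point energy and thermal enthalpy.

Class aside, over 8,900 computed steps in which one molecule becomes two, none larger than 27 non-hydrogen atoms, the median of the corrections is -15.2 kcal/mol and four in five fall between -17.1 kcal/mol and -13.4 kcal/mol; for a similar step of a class not counted here the rule by the count of molecules says: take 15.2 kcal/mol off its electronic reaction energy; margin 1.9 kcal/mol. That margin comes from the steps counted, most of which lose a small molecule, and does not hold for every class: many steps that split a molecule take off about 18 kcal/mol.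

For the 54 steps counted in this class alone the correction has a median of -13.4 kcal/mol and spans -14.3 kcal/mol to -13.1 kcal/mol in four cases of five; this step lies under that range.

The reaction energy in free energy of a further step of this class is estimated as its electronic reaction energy less 13.4 kcal/mol, the margin being 0.9 kcal/mol, and at least four in five of the counted corrections lie that near the median; such a margin covers the correction alone and says nothing of how accurate either reaction energy is.

For this step the estimate by the count of molecules is -74.3 kcal/mol, the computed value -75.1 kcal/mol: 0.8 kcal/mol away, inside the count's margin of 1.9 kcal/mol.

With the class's median instead, -59.1 kcal/mol less 13.4 kcal/mol makes -72.5 kcal/mol, 2.6 kcal/mol away from the computed -75.1 kcal/mol, outside the class's margin of 0.9 kcal/mol; on this step the rule by the count of molecules is the closer of the two.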